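Nothing here is taken on trust, so begin with what is drawn. The reaction as drawn is `CC[CH:5]=[N+:1]=[N-:4].O=C(C(F)(F)F)[C:6]1=[CH:3]CCC1>>CC[C@H:5]1[N:1]=[N:4][C@@H:3]2CCC[C@:6]12C(=O)C(F)(F)F`. On the left of the plus sign, C5 carries an ethyl group and one hydrogen. It is bonded to N1, the central nitrogen with the formal positive charge, and N1 is bonded to the terminal nitrogen N4 with the formal negative charge. On the right of the plus sign, C6 and C3 are the two alkene carbons of a five-membered carbon ring. C6 carries a ketone group that ends in a trifluoromethyl group and has no hydrogen, while C3 carries one hydrogen and a ring methylene.

The step drawn here, read from left to right, is a 1,3-dipolar cycloaddition of a diazo compound to an alkene. Two bonds form, C5-C6 and N4-C3. C5-N1 drops to a single bond, and C6-C3 drops to a single bond. No bond breaks outright in the drawing. The ketone group stays on C6, and the ethyl group stays on C5. The drawn product thus holds a second five-membered ring, fused to the old one, and it shows C5, C3 and C6 as stereocentres.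

Drawings carry no energies, so the terms of the count come next. Unless something else is named, barriers are counted from the complex of the two partners and given in electronic energy, in the gas phase, at B3LYP-D3(BJ)/def2-SVP. Bond orders are Wiberg bond orders in the IAO basis and charges are IAO charges.

Take the two new contacts, C5-C6 and N4-C3: what do they look like on the climb? At 23% of the stretch of the path in which the bonds change, the electronic energy at B3LYP-D3(BJ)/def2-SVP in the gas phase is 10.1 kcal/mol above the complex of the two partners, with C5-C6 at 2.56 Å (bond order 0.12), N4-C3 at 2.26 Å (0.21).

How high is the saddle point between these partners? The calculation gives a barrier of 13.0 kcal/mol at B3LYP-D3(BJ)/def2-SVP in the gas phase, in electronic energy, above the complex of the two partners. Recomputed on the same geometry, the step has a barrier of 14.2 kcal/mol at ωB97M-V/def2-TZVP//B3LYP-D3(BJ)/def2-SVP in the gas phase, in electronic energy, above the complex of the two partners.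

Where does the transition state lie? The transition state lies at 42% of the stretch of the path in which the bonds change. And how far have the bond changes come at that saddle point? Judged by how far the bond changes have come at the transition state, 35% on average (under 40% early, over 60% late), the transition state is early; the per cent of the stretch says where it lies on the way, which is another measure. In the transition state the reacting atoms form a ring of five atoms, and the arrangement is s-cis: the non-reacting carbonyl group on C6 has its oxygen on the same side of its bond to C6 as the double bond C6-C3.

What do C5-C6 and N4-C3 look like at the close of the stretch? At 99% of the stretch of the path in which the bonds change, the electronic energy at B3LYP-D3(BJ)/def2-SVP in the gas phase is 15.8 kcal/mol below the complex of the two partners, with C5-C6 at 1.72 Å (bond order 0.85), N4-C3 at 1.50 Å (0.96). At 99% of that stretch the path is not yet at its end: the energy there lies 8.4 kcal/mol above the minimum at the product end of the path. The step as drawn has a reaction energy of -24.2 kcal/mol at B3LYP-D3(BJ)/def2-SVP in the gas phase, in electronic energy, between the minima at the two ends of the path. This step's reaction energy is better taken from ωB97M-V/def2-TZVP, which on the same geometries gives -33.4 kcal/mol.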